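The bonds to be made and broken can be read from `CC[C:1]#[N+:4][CH2-:2].C[C:5]#[C:3]Br>>CC[C:1]1=[N:4][CH2:2][C:3](Br)=[C:5]1C`: C1-C5 and C2-C3 form, and no bond breaks outright. The step drawn here, read from left to right, is a 1,3-dipolar cycloaddition of a nitrile ylide to an alkyne.

One partner is the ylide, a chain of three reacting atoms: C1, N4 and C2. Its terminal carbon C1 carries an ethyl group and no hydrogen, and a triple bond joins it to the central atom N4, which bears a formal positive charge. N4 has a single bond to C2 as drawn, and C2 is a methylene end with two hydrogens and a formal negative charge. The other partner is an alkyne with two different ends. C5 carries a methyl group, C3 carries a bromine atom, and neither bears a hydrogen. C5-C3 is the triple bond of this molecule. Of the five labelled atoms, four are carbon and N4 is nitrogen.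

The drawing fixes which end meets which. The ethyl-bearing C1 bonds to the methyl-bearing C5, and the methylene carbon C2 bonds to the bromine-bearing C3. The ethyl group, the methyl group and the bromine atom take no part in the bond changes drawn, and each stays on its carbon.

In the product, C1-C5 and C2-C3 close a five-membered ring of C1, N4, C2, C3 and C5, and this ring holds no formal charge. C5-C3 is a double bond there, and a double bond also joins C1 to N4.

Both barriers are electronic energies in the gas phase, counted from the separated molecules, on geometries from B3LYP-D3(BJ)/def2-SVP. Between B3LYP-D3(BJ)/def2-SVP and B3LYP-D3(BJ)/def2-TZVP this step's barrier moves by +1.2 kcal/mol: from 6.2 kcal/mol to 7.4 kcal/mol. Eight of ten of the 50 steps of its class computed alike show a move between +1.3 kcal/mol and +2.2 kcal/mol, with a median of +1.6 kcal/mol: this step lies under the lower end of that span. For a next step of this class computed alike: add the class's median to the barrier at B3LYP-D3(BJ)/def2-SVP and allow for 0.6 kcal/mol: in eight of ten or more of these steps the sum lay that near the barrier at B3LYP-D3(BJ)/def2-TZVP. This step's own sum, 7.8 kcal/mol, misses its barrier at B3LYP-D3(BJ)/def2-TZVP by 0.4 kcal/mol: within the allowance; that allowance is the span's longer side: a step can lie beyond the nearer end of the span and within the allowance; with nothing added the two barriers lie 1.2 kcal/mol apart; this step is one of the 50 steps counted.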